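`COC(=O)CC[C@:8]1([Cl:6])[N:3]=[N:2]1`

Look at C8 first, everyone. It carries a chlorine atom, Cl6, and a chain of two methylene groups that ends in a methyl ester group. It is also bonded to both N2 and N3, and those two nitrogens share a double bond. The reactant therefore holds a three-membered ring. Here is the step as drawn: `COC(=O)CC[C@:8]1([Cl:6])[N:3]=[N:2]1>>COC(=O)CC[C:8][Cl:6].[N:3]#[N:2]`. Read it from left to right and you see C8-N3 and C8-N2 break. On the right, N2 and N3 have left as a molecule of their own, and C8 keeps Cl6 and the chain. As drawn, from left to right, this step is a loss of dinitrogen from a diazirine to a carbene.

What is open here? How high is the saddle point of this step, and is its height one number or several? To answer, you need a convention: energies are given in electronic energy at ωB97M-V/def2-TZVP//B3LYP-D3(BJ)/def2-SVP in the gas phase, unless something else is named, and a barrier is counted from the reactant at its lowest located minimum. On that convention the step has a 35.1 kcal/mol barrier in electronic energy above the reactant at its lowest located minimum at ωB97M-V/def2-TZVP//B3LYP-D3(BJ)/def2-SVP in the gas phase.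

Now go through the kinds of energy. Bring in the zero-point energy and you arrive at a 32.7 kcal/mol barrier in electronic energy with zero-point energy above the reactant at its lowest located minimum at ωB97M-V/def2-TZVP//B3LYP-D3(BJ)/def2-SVP in the gas phase. What about enthalpy? The calculation puts it at a 33.0 kcal/mol barrier in enthalpy above the reactant at its lowest located minimum at ωB97M-V/def2-TZVP//B3LYP-D3(BJ)/def2-SVP in the gas phase. The free energy of activation is the difference in free energy between the saddle point and the reactant, the quantity that enters the rate constant in transition state theory. For this step you get a 32.9 kcal/mol barrier in free energy (harmonic, 1 atm) above the reactant at its lowest located minimum at ωB97M-V/def2-TZVP//B3LYP-D3(BJ)/def2-SVP in the gas phase. Switch the treatment of the low modes and you read a 32.6 kcal/mol barrier in free energy (low modes after Grimme, 1 atm) above the reactant at its lowest located minimum at ωB97M-V/def2-TZVP//B3LYP-D3(BJ)/def2-SVP in the gas phase. Change the standard state next: the harmonic treatment has a 32.9 kcal/mol barrier in free energy (harmonic, 1 M) above the reactant at its lowest located minimum at ωB97M-V/def2-TZVP//B3LYP-D3(BJ)/def2-SVP in the gas phase. The other treatment has a 32.6 kcal/mol barrier in free energy (low modes after Grimme, 1 M) above the reactant at its lowest located minimum at ωB97M-V/def2-TZVP//B3LYP-D3(BJ)/def2-SVP in the gas phase.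

What happens if you keep the geometries and change the level? On the geometries optimised at B3LYP-D3(BJ)/def2-SVP, the saddle point's and those of the minima on both sides, the barrier in electronic energy above the reactant at its lowest located minimum in the gas phase comes to 34.3 kcal/mol at B3LYP-D3(BJ)/def2-SVP, 29.7 kcal/mol at B3LYP-D3(BJ)/def2-TZVP, 39.1 kcal/mol at M06-2X/6-311+G(d,p), 41.2 kcal/mol at M06-2X/6-31G(d) and 35.1 kcal/mol at ωB97M-V/def2-TZVP. How far does each level stand from the one that produced the geometries? Set against B3LYP-D3(BJ)/def2-SVP, B3LYP-D3(BJ)/def2-TZVP//B3LYP-D3(BJ)/def2-SVP lowers the barrier, counted from the reactant at its lowest located minimum, by 4.6 kcal/mol, both in electronic energy in the gas phase. Next, set against B3LYP-D3(BJ)/def2-SVP, M06-2X/6-311+G(d,p)//B3LYP-D3(BJ)/def2-SVP raises the barrier, counted from the reactant at its lowest located minimum, by 4.8 kcal/mol, both in electronic energy in the gas phase. And set against B3LYP-D3(BJ)/def2-SVP, M06-2X/6-31G(d)//B3LYP-D3(BJ)/def2-SVP raises the barrier, counted from the reactant at its lowest located minimum, by 6.9 kcal/mol, both in electronic energy in the gas phase.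

And the surrounding medium? Going from the gas phase to a conductor-like polarizable continuum model of acetonitrile at B3LYP-D3(BJ)/def2-SVP, in electronic energy, moves the barrier, counted from the reactant at its lowest located minimum, by 0.3 kcal/mol, which counts as about the same. Next, going from the gas phase to a conductor-like polarizable continuum model of toluene at B3LYP-D3(BJ)/def2-SVP, in electronic energy, moves the barrier, counted from the reactant at its lowest located minimum, by 0.1 kcal/mol, which counts as about the same. And going from the gas phase to the SMD (solvation model based on density) continuum model of toluene at B3LYP-D3(BJ)/def2-SVP, in electronic energy, moves the barrier, counted from the reactant at its lowest located minimum, by 0.6 kcal/mol, which counts as about the same.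

Where does the step lead? The path has a reaction energy in electronic energy between the minima at the two ends of the path at B3LYP-D3(BJ)/def2-SVP in the gas phase that comes to 11.2 kcal/mol. The step shows a reaction energy in electronic energy between the minima at the two ends of the path at ωB97M-V/def2-TZVP//B3LYP-D3(BJ)/def2-SVP in the gas phase that comes to 6.0 kcal/mol.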